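`O=[C:5]1[CH2:4][C@H:1](c2ccc(C(F)(F)F)cc2)[O:7]1`

Look at C4-C5, C1-O7, C4-C1 and O7-C5: which of these bonds have to break, and which have to gain double-bond character? Read the answer off the labelled reaction: `O=[C:5]1[CH2:4][C@H:1](c2ccc(C(F)(F)F)cc2)[O:7]1>>O=[C:5]=[O:7].FC(F)(F)c1ccc([CH:1]=[CH2:4])cc1`. The step drawn here, read from left to right, is a loss of carbon dioxide from a beta-lactone ([2+2] cycloreversion to an alkene).

Start with the reactant, `O=[C:5]1[CH2:4][C@H:1](c2ccc(C(F)(F)F)cc2)[O:7]1`. What is in it? A four-membered ring of C1, C4, C5 and O7. C5 is the carbonyl carbon: it carries an exocyclic oxygen, which has no label, and it is bonded to the ring oxygen O7 and to the methylene carbon C4. C4 bears two hydrogens and links C5 to C1. C1 is a stereocentre: it bears one hydrogen and an aryl ring, and that aryl ring carries a trifluoromethyl group para to C1. The bond from C1 to O7 completes the ring.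

Which bonds are lost? C4-C5 breaks, and C1-O7 breaks. These are opposite edges of the ring, so the ring comes apart into two fragments: one holds C5, O7 and the exocyclic oxygen, the other holds C1, C4 and the aryl ring.

What is new in the products? In `O=[C:5]=[O:7]`, O7-C5 rises to a double bond, and C5 now bears two double bonds to oxygen. In `FC(F)(F)c1ccc([CH:1]=[CH2:4])cc1`, C4-C1 rises to a double bond: C4 is a terminal methylene carbon, and C1 bears one hydrogen and the aryl ring. C1 is a stereocentre no longer.

Both barriers are electronic energies in the gas phase, counted from the reactant at its lowest located minimum, on geometries from B3LYP-D3(BJ)/def2-SVP. From B3LYP/def2-SVP to B3LYP-D3(BJ)/def2-SVP this step's barrier goes from 34.4 kcal/mol to 33.7 kcal/mol: by -0.7 kcal/mol. The class's own record, 167 steps computed alike: a median move of -0.8 kcal/mol, eight of ten from -1.3 kcal/mol to -0.5 kcal/mol: this step lies inside that span. What to allow for on a next step of this class computed alike: 0.5 kcal/mol around the barrier at B3LYP/def2-SVP with the class's median added, as in eight of ten or more of these steps. This step's own sum, 33.6 kcal/mol, misses its barrier at B3LYP-D3(BJ)/def2-SVP by 0.1 kcal/mol: within the allowance; without the median added the miss is 0.7 kcal/mol; this step is one of the 167 steps counted.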